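In the step drawn as `O1c2c(C=CC1(C)C)c1oc3c(COc4c-3ccc(OC)c4)c1[c:3]c2OC[CH:8]=[CH2:1]>>c12[c:3](c3c4c(-c5ccc(OC)cc5OC4)oc3c3C=CC(Oc31)(C)C)[CH2:1][CH:8]CO2`, C3 is a ring carbon with an open valence, and the ring carbon next to it carries the oxygen of an allyloxy group. Within that group, the oxygen is joined to a methylene carbon, the methylene carbon to C8, and C8 by a double bond to the terminal carbon C1. The other ring neighbour of C3 is a carbon shared with the five-membered oxygen ring. In kind, the step is a closure of a six-membered ring by an aryl radical onto an allyl group. In the product, C1 is bonded to C3 and C8 carries the open valence. The new ring runs through C3, C1, C8, the methylene carbon, the oxygen and the ring carbon that bears it. As drawn, C1-C3 forms and C1-C8 becomes single, and nothing breaks. This leaves open questions that the drawing cannot answer. How far apart are C1 and C3 at the transition state, and how long is C1-C8 there? The computation gives C1-C3 of length 2.31 Å at the saddle point, with a C1-C8 distance of 1.35 Å at the transition state. The allyl double bond of the reactant shows C1-C8 measuring 1.32 Å at the path's reactant end. The closed ring has a C1-C3 distance of 1.51 Å at the path's end and a C1-C8 distance of 1.48 Å at the path's product end. How high, then, is the barrier? For the energies, gas-phase free energy (low modes after Grimme, 298 K, 1 atm) is meant, measured from the reactant-side minimum. Behind both energies and geometries stands the neural network potential OrbMol v2. The ring closure has a barrier of 7.3 kcal/mol. Where does the step finish? The calculation finds a reaction energy of -37.0 kcal/mol from one end of the path to the other. The barrier belongs to a single starting conformer. The potential approximates ωB97M-V in def2-TZVPD.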